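`Cl[C:6]1=[CH:5][CH:3]=[CH:8]C1.O=C1C=C(Cl)C(=O)[CH:9]=[CH:7]1`

Six carbon atoms, C6, C5, C3 and C8 of the chlorocyclopentadiene `ClC1=CC=CC1` and C9 and C7 of the chloroquinone `O=C1C=CC(=O)C(Cl)=C1`, make up the ring in which every bond of this step changes. With its labels the reaction is `Cl[C:6]1=[CH:5][CH:3]=[CH:8]C1.O=C1C=C(Cl)C(=O)[CH:9]=[CH:7]1>>O=C1C=C(Cl)C(=O)[C@H:9]2[C@@H:8]3C[C@@:6](Cl)([CH:5]=[CH:3]3)[C@@H:7]12`. C6, the diene end that bears chlorine, is joined to C7, and the unsubstituted end C8 is joined to C9, so the new bonds are C6-C7 and C8-C9. As drawn, C6-C5 and C3-C8 each drop to a single bond, C5-C3 rises to a double bond, and C7-C9 drops to a single bond. The quinone reacts at its unsubstituted double bond; its chlorine stays on the other one. The product is the bridged adduct `O=C1C(Cl)=CC(=O)[C@H]2[C@@H]1[C@H]1C=C[C@]2(Cl)C1`, and the saddle point located is the endo one, with the reacting atoms in a ring of six.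

The saddle point and the minima on both sides were optimised at B3LYP-D3(BJ)/def2-SVP in the gas phase; each other level enters as a single point on those structures. What this case can show is limited to one matter. How far does the computed barrier of this one step differ when the energy is evaluated at each of the other four levels?

A convention is needed at this point: barriers are counted from the separated molecules; unless something else is named they are given in electronic energy, in the gas phase, at B3LYP-D3(BJ)/def2-SVP.

The shifts are taken level by level. Set against B3LYP-D3(BJ)/def2-SVP, M06-2X/def2-TZVP//B3LYP-D3(BJ)/def2-SVP raises the barrier, counted from the separated molecules, by 5.9 kcal/mol, both in electronic energy in the gas phase. Set against B3LYP-D3(BJ)/def2-SVP, PBE0-D3(BJ)/def2-TZVP//B3LYP-D3(BJ)/def2-SVP moves the barrier, counted from the separated molecules, by 0.5 kcal/mol, which counts as about the same, both in electronic energy in the gas phase. Set against B3LYP-D3(BJ)/def2-SVP, ωB97M-V/def2-TZVP//B3LYP-D3(BJ)/def2-SVP raises the barrier, counted from the separated molecules, by 5.4 kcal/mol, both in electronic energy in the gas phase. Set against B3LYP-D3(BJ)/def2-SVP, ωB97X-D/def2-SVP//B3LYP-D3(BJ)/def2-SVP raises the barrier, counted from the separated molecules, by 4.0 kcal/mol, both in electronic energy in the gas phase.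

As for the barriers themselves, keeping the structures of the saddle point and of the minima on both sides as B3LYP-D3(BJ)/def2-SVP gave them, the barrier in electronic energy above the separated molecules in the gas phase is 2.9 kcal/mol at B3LYP-D3(BJ)/def2-SVP, 8.7 kcal/mol at M06-2X/def2-TZVP, 3.4 kcal/mol at PBE0-D3(BJ)/def2-TZVP, 8.3 kcal/mol at ωB97M-V/def2-TZVP and 6.9 kcal/mol at ωB97X-D/def2-SVP.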